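`O=[C:2]=[CH:5]/[CH:7]=[CH:6]\[CH:9]=[CH:4]/C(F)(F)F`

A: I have a ketene with a trifluoromethyl group at the far end of its chain: how high is the barrier for this step, and how far does that number differ from level to level?

B: Let us begin with what is drawn. One end of the chain is the ketene carbon C2, which carries the oxygen and is joined to C5. At the other end sits C4, which carries the trifluoromethyl group and is joined to C9. Here is the reaction: `O=[C:2]=[CH:5]/[CH:7]=[CH:6]\[CH:9]=[CH:4]/C(F)(F)F>>O=[C:2]1[CH:5]=[CH:7][CH:6]=[CH:9][C@@H:4]1C(F)(F)F`. The two chain ends C2 and C4 are bonded to each other on the right, so a six-membered ring closes, with the ketene carbon as its carbonyl carbon.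

As drawn, from left to right, this step is a six-electron ring closure of a dienylketene to a cyclohexa-2,4-dienone.

Now read the bonds. C2-C4 is the new bond. C5-C7 and C6-C9 rise to double bonds, and C2-C5, C7-C6 and C9-C4 each drop to a single bond, all in the same step. How high is the saddle point of that change? What does each level say about it, and about the two ends of the path?

The saddle point and the minima on both sides were optimised at B3LYP-D3(BJ)/def2-SVP, and every other level is a single point on those geometries. The level is B3LYP-D3(BJ)/def2-SVP in the gas phase and the energies are given in electronic energy, unless something else is named; a barrier is counted from the minimum at the reactant end of the path. On that path the calculation finds a barrier in electronic energy above the minimum at the reactant end of the path at B3LYP-D3(BJ)/def2-SVP in the gas phase that comes to 12.4 kcal/mol. Remove the dispersion term and the single point carries a barrier in electronic energy above the minimum at the reactant end of the path at B3LYP/def2-SVP//B3LYP-D3(BJ)/def2-SVP in the gas phase that comes to 13.6 kcal/mol. Put the dispersion term back and change the basis set, and the result is a barrier in electronic energy above the minimum at the reactant end of the path at B3LYP-D3(BJ)/6-31G(d)//B3LYP-D3(BJ)/def2-SVP in the gas phase that comes to 11.7 kcal/mol. Next, a different functional with a different basis set brings a barrier in electronic energy above the minimum at the reactant end of the path at PBE0-D3(BJ)/def2-TZVP//B3LYP-D3(BJ)/def2-SVP in the gas phase that comes to 13.1 kcal/mol. The remaining level in our set has a barrier in electronic energy above the minimum at the reactant end of the path at ωB97M-V/def2-TZVP//B3LYP-D3(BJ)/def2-SVP in the gas phase that comes to 16.8 kcal/mol.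

What about the two ends of the path? The geometry's own level has a reaction energy in electronic energy between the minima at the two ends of the path at B3LYP-D3(BJ)/def2-SVP in the gas phase that comes to -28.3 kcal/mol. With the dispersion term removed, the calculation has a reaction energy in electronic energy between the minima at the two ends of the path at B3LYP/def2-SVP//B3LYP-D3(BJ)/def2-SVP in the gas phase that comes to -27.8 kcal/mol. The change of basis set brings a reaction energy in electronic energy between the minima at the two ends of the path at B3LYP-D3(BJ)/6-31G(d)//B3LYP-D3(BJ)/def2-SVP in the gas phase that comes to -29.4 kcal/mol. The next single point carries a reaction energy in electronic energy between the minima at the two ends of the path at PBE0-D3(BJ)/def2-TZVP//B3LYP-D3(BJ)/def2-SVP in the gas phase that comes to -29.8 kcal/mol, and the remaining one a reaction energy in electronic energy between the minima at the two ends of the path at ωB97M-V/def2-TZVP//B3LYP-D3(BJ)/def2-SVP in the gas phase that comes to -28.4 kcal/mol.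

Now go back to the barrier and set each level against the geometry's own, taking them in the same order. The dispersion term comes on its own: at B3LYP-D3(BJ)/def2-SVP, in electronic energy, the D3(BJ) dispersion term lowers the barrier, counted from the minimum at the reactant end of the path, by 1.2 kcal/mol. Then comes the basis set: going from B3LYP-D3(BJ)/def2-SVP to B3LYP-D3(BJ)/6-31G(d)//B3LYP-D3(BJ)/def2-SVP, in electronic energy in the gas phase, moves the barrier, counted from the minimum at the reactant end of the path, by 0.7 kcal/mol, which counts as about the same. For the next pair of functional and basis set, going from B3LYP-D3(BJ)/def2-SVP to PBE0-D3(BJ)/def2-TZVP//B3LYP-D3(BJ)/def2-SVP, in electronic energy in the gas phase, moves the barrier, counted from the minimum at the reactant end of the path, by 0.7 kcal/mol, which counts as about the same. And for the remaining pair, going from B3LYP-D3(BJ)/def2-SVP to ωB97M-V/def2-TZVP//B3LYP-D3(BJ)/def2-SVP, in electronic energy in the gas phase, raises the barrier, counted from the minimum at the reactant end of the path, by 4.4 kcal/mol.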